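I read the drawing before any energy: `C[C:3](=O)[O:9]/[C:4](C)=[CH:1]\[C:6](c1cccc(C#N)c1)=[O:2]>>C[C:3](=O)[O:2]/[C:6](c1cccc(C#N)c1)=[CH:1]\[C:4](C)=[O:9]`. On the left, O9 carries the acetyl group, whose carbonyl carbon is C3. O9 sits on C4, which also bears a methyl group. C4 is double-bonded to C1, which carries one hydrogen, and C1 is joined to C6. C6 holds O2 as a ketone oxygen and a phenyl ring with a cyano group in the meta position. On the right, the acetyl group sits on O2, and C4, with its methyl group, is now the ketone carbon. As drawn, from left to right, this step is a 1,5-shift of an acyl group between the two oxygens of an enol ester of a 1,3-dicarbonyl compound.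

Reading across the arrow, O2-C3 forms and O9-C3 breaks. C6-C1 rises to a double bond and C4-O9 rises to a double bond. O2-C6 drops to a single bond and C1-C4 drops to a single bond.

The drawing leaves the energies open. How high is the barrier for moving the acetyl group from O9 to O2? How much energy lies between the two sides? And how far do those numbers differ from one level of theory to another?

The saddle point and the minima on both sides were optimised at B3LYP-D3(BJ)/def2-SVP, and each further level here is a single point on those geometries. What follows is electronic energy at B3LYP-D3(BJ)/def2-SVP in the gas phase wherever nothing else is named, with each barrier counted from the reactant at its lowest located minimum. For the acetyl transfer, the calculation gives a barrier of 12.2 kcal/mol in electronic energy above the reactant at its lowest located minimum at B3LYP-D3(BJ)/def2-SVP in the gas phase. Between the two isomers it finds a 0.6 kcal/mol reaction energy in electronic energy between the separate, relaxed molecules of the two sides at B3LYP-D3(BJ)/def2-SVP in the gas phase.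

Next comes the first of the single points. For the acetyl transfer, this one has a barrier of 11.7 kcal/mol in electronic energy above the reactant at its lowest located minimum at PBE0-D3(BJ)/def2-TZVP//B3LYP-D3(BJ)/def2-SVP in the gas phase. The two isomers are separated by a 0.4 kcal/mol reaction energy in electronic energy between the separate, relaxed molecules of the two sides at PBE0-D3(BJ)/def2-TZVP//B3LYP-D3(BJ)/def2-SVP in the gas phase. Going from B3LYP-D3(BJ)/def2-SVP to PBE0-D3(BJ)/def2-TZVP//B3LYP-D3(BJ)/def2-SVP, in electronic energy in the gas phase, moves the barrier, counted from the reactant at its lowest located minimum, by 0.5 kcal/mol, which counts as about the same.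

One further single point remains. Here the acetyl transfer comes out with a barrier of 14.7 kcal/mol in electronic energy above the reactant at its lowest located minimum at ωB97X-D/def2-TZVP//B3LYP-D3(BJ)/def2-SVP in the gas phase. For the two isomers the entry is a 0.5 kcal/mol reaction energy in electronic energy between the separate, relaxed molecules of the two sides at ωB97X-D/def2-TZVP//B3LYP-D3(BJ)/def2-SVP in the gas phase. Going from B3LYP-D3(BJ)/def2-SVP to ωB97X-D/def2-TZVP//B3LYP-D3(BJ)/def2-SVP, in electronic energy in the gas phase, raises the barrier, counted from the reactant at its lowest located minimum, by 2.5 kcal/mol.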